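The question: how high is the barrier of this step, and what number does each kind of energy give for one and the same saddle point?

Read off the drawing `c1csc(/[CH:8]=[CH:6]/[CH:1]=[CH2:9])c1.FC[CH:5]=[O:7]>>FC[C@H:5]1[CH2:9][CH:1]=[CH:6][C@@H:8](c2cccs2)[O:7]1`: a thienyl ring sits on C8 at one end of the four-carbon chain, C9 at the other end is a bare methylene end, and a fluoromethyl group sits on C5, the carbon of the aldehyde group, which is joined to O7.

The step drawn here, read from left to right, is a hetero-Diels-Alder reaction of a diene with a heterodienophile.

Two bonds form, C9-C5 and C8-O7, and a six-membered ring closes in the product. C1-C6 rises to a double bond, while C9-C1, C6-C8 and C5-O7 each drop to a single bond. The transition state is endo, with its reacting atoms in a ring of six.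

The forecaster reasoned that the fluoromethyl group would lower the empty orbital of the carbonyl and make the aldehyde a better partner for the diene, which would help the barrier. The forecaster reasoned that turning two pi bonds into two sigma bonds should release energy. It thought that the strong carbonyl pi bond and the lost conjugation of the diene with the thienyl ring should hold that release back.

First the convention: energies are given in electronic energy at ωB97M-V/def2-TZVP//B3LYP-D3(BJ)/def2-SVP in the gas phase and a barrier is counted from the separated molecules, unless something else is named. For this saddle point the calculation finds a barrier that comes to 19.8 kcal/mol above the separated molecules, in electronic energy at ωB97M-V/def2-TZVP//B3LYP-D3(BJ)/def2-SVP in the gas phase. The blind forecast of 23.0 kcal/mol for the barrier in electronic energy above the separated molecules at ωB97M-V/def2-TZVP//B3LYP-D3(BJ)/def2-SVP in the gas phase was 3.2 kcal/mol too high.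

The first correction is the zero-point term, and with it the calculation reaches a barrier that comes to 22.3 kcal/mol above the separated molecules, in electronic energy with zero-point energy at ωB97M-V/def2-TZVP//B3LYP-D3(BJ)/def2-SVP in the gas phase. Enthalpy is the next rung, with a barrier that comes to 21.2 kcal/mol above the separated molecules, in enthalpy at ωB97M-V/def2-TZVP//B3LYP-D3(BJ)/def2-SVP in the gas phase. The climb in free energy then comes out as a barrier that comes to 35.6 kcal/mol above the separated molecules, in free energy (harmonic, 1 atm) at ωB97M-V/def2-TZVP//B3LYP-D3(BJ)/def2-SVP in the gas phase. The treatment of the low modes is the next choice, giving a barrier that comes to 36.3 kcal/mol above the separated molecules, in free energy (low modes after Grimme, 1 atm) at ωB97M-V/def2-TZVP//B3LYP-D3(BJ)/def2-SVP in the gas phase.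

The standard state says at which pressure or concentration each molecule is taken when a free energy is quoted, and for dissolved molecules it is a fixed molar concentration. The molar standard state brings a barrier that comes to 33.7 kcal/mol above the separated molecules, in free energy (harmonic, 1 M) at ωB97M-V/def2-TZVP//B3LYP-D3(BJ)/def2-SVP in the gas phase. Its counterpart for the low modes is a barrier that comes to 34.4 kcal/mol above the separated molecules, in free energy (low modes after Grimme, 1 M) at ωB97M-V/def2-TZVP//B3LYP-D3(BJ)/def2-SVP in the gas phase.

The step ends in a reaction energy that comes to -22.8 kcal/mol between the minima at the two ends of the path, in electronic energy at ωB97M-V/def2-TZVP//B3LYP-D3(BJ)/def2-SVP in the gas phase. Beside it stands a reaction energy that comes to -18.9 kcal/mol between the minima at the two ends of the path, in electronic energy at B3LYP-D3(BJ)/def2-SVP in the gas phase. The last figure is a reaction energy that comes to -26.6 kcal/mol between the separate, relaxed molecules of the two sides, in electronic energy at ωB97M-V/def2-TZVP//B3LYP-D3(BJ)/def2-SVP in the gas phase. The blind forecast of -20.0 kcal/mol for the reaction energy in electronic energy between the separate, relaxed molecules of the two sides at ωB97M-V/def2-TZVP//B3LYP-D3(BJ)/def2-SVP in the gas phase was 6.6 kcal/mol too high.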